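At the top of the barrier, how far apart are the two carbon ends that have to meet?

Look at the step as drawn: `C[C:5](=[CH2:7])[C-:4](c1ccccc1Cl)[N+:6](C)=[CH2:8]>>C[C:5]1=[C:4](c2ccccc2Cl)[N:6](C)[CH2:8][CH2:7]1`. As drawn, from left to right, this step is a 1,5-electrocyclisation of a C-vinyl azomethine ylide.

Read the left side along the chain. C7 is a methylene end, double-bonded to C5, and C5 carries a methyl group. C5 is joined to C4, the formally negative carbon, which bears the chlorophenyl group, with its chlorine on the ring position next to the point of attachment. C4 is joined to N6, the formally positive nitrogen, which bears a second methyl group and is double-bonded to C8, the other methylene end. So neither C7 nor C8 carries anything but hydrogen.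

What has to change? One bond forms: C8-C7. No bond breaks. The product ring has five atoms: C4, C5, C7, C8 and N6. C5-C7 drops to a single bond, N6-C8 drops to a single bond, and C4-C5 rises to a double bond. You now have three questions. How far has the new bond come at the saddle point? Where do the other three bonds stand there? Do the two ends meet as opposite charges?

Go to the saddle point. The optimised structure has C8-C7 measuring 2.48 Å at the transition state, and the path ends with C8-C7 measuring 1.54 Å at the product end of the path. For what comes next, charges are IAO charges and bond orders are Wiberg bond orders in the IAO basis, at B3LYP-D3(BJ)/def2-SVP. The new bond shows a bond order of 0.41 for C8-C7 at the transition state, and C8-C7 has covered 30% of the way to its product bond order. The three bonds that shift their order stand at a bond order of 1.42 for C4-C5, a bond order of 1.31 for N6-C8 and a bond order of 1.45 for C5-C7. Where does that place the transition state between reactant and product? The saddle point is early. Does the path pause anywhere on the way? The path has a single stage.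

Now the two ends. For C8 you find a charge of -0.32 e on C8 at the reactant end of the path and a charge of -0.26 e on C8 at the transition state. For C7 you find a charge of -0.37 e on C7 at the reactant end of the path and a charge of -0.36 e on C7 at the transition state.

Only now turn to energies. For these, unless the sentence names something else, read every energy as electronic energy at ωB97M-V/def2-TZVP on geometries from B3LYP-D3(BJ)/def2-SVP in the gas phase and every barrier as measured from the reactant at its lowest located minimum. How high is the climb? The calculation gives a barrier of 9.9 kcal/mol at ωB97M-V/def2-TZVP//B3LYP-D3(BJ)/def2-SVP in the gas phase, in electronic energy, above the reactant at its lowest located minimum. And where does the step end? The ring closure comes out at a reaction energy of -49.1 kcal/mol at ωB97M-V/def2-TZVP//B3LYP-D3(BJ)/def2-SVP in the gas phase, in electronic energy, between the reactant and the product, each at its lowest located minimum.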